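The ring of reacting atoms at the saddle point of `Cl[C:4]#[N+:1][O-:6].CS[CH:2]=[CH2:7]>>CS[C@H:2]1[C:4](Cl)=[N:1][O:6][CH2:7]1` holds five atoms, in the order C4, N1, O6, C7, C2. Three of them, C4, N1 and O6, belong to `[O-:6][N+:1]#[C:4]Cl`, a nitrile oxide with a chlorine atom on its carbon; the other two, C2 and C7, belong to `[CH2:7]=[CH:2]SC`, methyl vinyl sulfide. The product is `CS[C@@H:2]1[CH2:7][O:6][N:1]=[C:4]1Cl`, a dihydroisoxazole. The step drawn here, read from left to right, is a 1,3-dipolar cycloaddition of a nitrile oxide to an alkene. In the nitrile oxide as drawn, C4 carries the chlorine and is triply bonded to N1, N1 carries a positive formal charge, and O6, singly bonded to N1, carries a negative one. In the sulfide, C2 and C7 are the two carbons of the double bond. C2 bears one hydrogen and the methylthio group, joined through sulfur. C7 is the methylene end, with two hydrogens and no other group. Two new bonds form between the partners. C4-C2 joins the chlorine-bearing carbon to the sulfur-bearing carbon, and O6-C7 joins the oxygen to the methylene end. Within the partners, C4-N1 drops to a double bond and C2-C7 drops to a single bond. O6-N1 is drawn single on both sides, and the product shows no formal charge on N1 or O6. No bond within a partner breaks, so the chain of C4, N1 and O6 stays intact and its two ends are tied to C2 and C7. The ring of the product has five members: one oxygen, one nitrogen and three carbons. In that ring the chlorine stays on C4, now doubly bonded to N1, and the methylthio group stays on C2, so the two groups stand on neighbouring ring atoms. C7 is the ring methylene between C2 and O6. C2 now has four different groups, namely hydrogen, sulfur, C4 and C7, and it is a stereocentre, drawn in one configuration. Counted from the complex of the two partners, the energies are electronic, at B3LYP-D3(BJ)/def2-SVP in the gas phase; how far a bond has come is measured by the share made of its change in Wiberg bond order from end to end of the path. The step has a barrier of 13.6 kcal/mol and a reaction energy of -44.9 kcal/mol. At the saddle point C4-C2 measures 2.25 Å (bond order 0.26) and O6-C7 measures 2.35 Å (bond order 0.22). On the mean the two forming bonds have come 25% of their way at the saddle point; the 1,461 steps of its class computed alike show a median of 26%, eight of ten between 21% and 31%: this step lies inside that span. These steps split at their median reaction energy, -34.6 kcal/mol: the more downhill half has its saddle points at a median of 24%, the other half at 29%: in this class the bonds have come less far at the saddle points of the more downhill steps; this step is of the more downhill half. Three classes, computed alike and ordered by their median reaction energies, each with that median and, behind it, the median of how far the bonds have come at its saddle points: this step's own class, 1,461 steps: -34.6 kcal/mol, 26%; 90 steps of the kind a [3,3]-sigmatropic rearrangement of an allylic imidate to an amide (the Overman type): -19.1 kcal/mol, 45%; 509 steps of the kind a Cope rearrangement: -2.0 kcal/mol, 49%. Within 5 points of the median of this step's class: there lie eight of ten or more of its steps, and so much a next step of the class has to allow for; less far the more downhill that next step is. For steps of this kind the more reliable ωB97M-V/def2-TZVP puts the reaction energy about 10 kcal/mol lower than B3LYP-D3(BJ)/def2-SVP does, which would make it about -55 kcal/mol for this step. At ωB97M-V/def2-TZVP the median reaction energy for this step's class would be about -45 kcal/mol in place of -34.6 kcal/mol.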